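Question: for the addition of `COC=C=O` to `C1=COCC1` giving `CO[C@H]1C(=O)[C@@H]2CCO[C@@H]21`, say where on the path the transition state lies, in which sequence the new bonds are made, and how high the barrier is.

Start with what the drawn structures show. In the first partner, written with labels as `CO[CH:1]=[C:4]=O`, C1 carries a methoxy group and a hydrogen atom, and C4 is the middle carbon of a cumulated unit that ends in an oxygen atom. In the second partner, `C1C[CH:8]=[CH:7]O1`, C7 and C8 share the double bond of a five-membered ring. C7 is bonded directly to the ring oxygen, while C8 is bonded to a methylene group. In the product a four-membered ring has been fused onto the five-membered one. Two bonds form, C1-C7 and C4-C8. C1-C4 drops to a single bond, and C8-C7 drops to a single bond as well.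

The forecaster reasoned that the terminal oxygen would pull electron density away from C4 and leave it as the electrophilic site. It reasoned that the lone pair of the ring oxygen would push density onto C8, and that C7 could carry positive charge once C8 had attacked. The contact between C8 and C4 was therefore expected to develop while C1 and C7 were still apart. The forecaster pictured a single saddle point with ring closure to come only afterwards, so that the path would behave as two stages. It thought that the methoxy group would temper the electrophile somewhat, but it judged the cyclic partner to be a very good donor. The barrier should then be moderate. The forecaster judged the position of the saddle point to be central.

Now the calculation, with two conventions set down beforehand. As to energies, unless something else is named, an energy here is an electronic energy at B3LYP-D3(BJ)/def2-SVP in the gas phase, and a barrier is counted from the complex of the two partners. As to bonding, bond orders are Wiberg bond orders in the IAO basis and charges are IAO charges.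

The place to look at on the way up is the top of the profile, with both carbon-carbon distances in view: at 22% of the stretch of the path in which the bonds change the electronic energy at B3LYP-D3(BJ)/def2-SVP in the gas phase is 8.6 kcal/mol above the complex of the two partners, with C1-C7 at 2.85 Å (bond order 0.09), C4-C8 at 1.99 Å (0.40). On the location of that point, the blind forecast that the transition state would be central does not hold: judged by how far the bond changes have come, the transition state is early.

What remains is the closing of the four-membered ring, so the distance to watch next is the one between C1 and C7. Close to the product end, at 98% of the stretch of the path in which the bonds change the electronic energy at B3LYP-D3(BJ)/def2-SVP in the gas phase is 15.1 kcal/mol below the complex of the two partners, with C1-C7 at 1.73 Å (bond order 0.81), C4-C8 at 1.52 Å (0.94). Concerning the sequence of the two new bonds, the blind forecast that C4-C8 would change before C1-C7 along the path holds: along the path C1-C7 lags behind C4-C8. The forecast that the path would run in two stages holds: the path runs in two stages through a single transition state, with no minimum between them.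

Last comes the height of the climb. The path's own profile has an 8.6 kcal/mol barrier in electronic energy above the complex of the two partners at B3LYP-D3(BJ)/def2-SVP in the gas phase. A single-point energy on the same geometries yields a 13.0 kcal/mol barrier in electronic energy above the complex of the two partners at ωB97M-V/def2-TZVP//B3LYP-D3(BJ)/def2-SVP in the gas phase. For the height, the blind forecast of 12.0 kcal/mol for the barrier in electronic energy above the complex of the two partners at B3LYP-D3(BJ)/def2-SVP in the gas phase came out 3.4 kcal/mol too high.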